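Let us begin with what the forecaster could see: the structures, the bonds that change, the level, the medium and the question asked. What it could not see is any number from the calculation. We put the reaction on the board as it was drawn: `C[CH2:5][OH:3].COC[C:1](C(F)F)=[O:6]>>C[CH:5]=[O:3].COC[C@@H:1](C(F)F)[OH:6]`.

The step drawn here, read from left to right, is an uncatalysed transfer of two hydrogens from an alcohol to a carbonyl group.

Partner A is `C[CH2:5][OH:3]`, which bears H3, O3, C5 and H5, and partner B is `COC[C:1](=[O:6])C(F)F`, which bears C1 and O6.

Let us read the drawing together. H5 stands on C5 before the change and on C1 after it, and H3 goes from O3 to O6. So H5-C5 and O3-H3 break, while H5-C1 and H3-O6 form. C5-O3 gains double-bond character and C1-O6 drops to a single bond. C5 carries a methyl group, and C1 carries the difluoromethyl group and the methoxymethyl arm.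

The forecaster reasoned that this step must pay for stretching a carbon-hydrogen bond and an oxygen-hydrogen bond in one motion. It thought that the difluoromethyl group should make C1 eager to accept H5. The forecaster expected the methoxymethyl arm to add a little more pull. It reasoned that the methyl group on C5 should help as well. The forecaster judged that the barrier should come from weighing this help against the cost of the transfer. The forecaster expected O3-H3 to be moderately stretched at the saddle point and expected H3-O6 to be not yet short. It expected a central transition state.

Now we turn to the calculation, and we begin at the saddle point. This structure carries a single imaginary frequency of 1383i cm-1.

We look at the hydroxyl end of the transfer, where the optimised structures have O3-H3 at 0.97 Å at the reactant end of the path and O3-H3 at 1.15 Å at the transition state. The forecast of 1.15 Å for O3-H3 is exactly the calculated value and counts as a hit.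

Over on the carbonyl oxygen, we find H3-O6 at 1.25 Å, on the way to H3-O6 at 0.98 Å at the product end of the path. The blind forecast of 1.25 Å for H3-O6 at the transition state is exactly the calculated value and counts as a hit.

H5 stands between two carbons, and the saddle point has H5-C5 at 1.35 Å and H5-C1 at 1.32 Å.

How far have the bonds come at this point? Bond orders are Wiberg bond orders in the IAO basis and charges are IAO charges, at B3LYP-D3(BJ)/def2-SVP.

Take H5 again: H5-C5 has covered 53% of the way to its product bond order at the transition state, and H5-C1 has covered 51% of the way to its product bond order. H5-C5 and H5-C1 are about equally far along at the transition state.

Then we take H3: O3-H3 has covered 45% of the way to its product bond order at the transition state, and H3-O6 has covered 46% of the way to its product bond order. H3-O6 and O3-H3 are about equally far along at the transition state.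

The carbon-oxygen bonds belong on the board too, with C5-O3 with a bond order of 1.29 at the transition state and C1-O6 with a bond order of 1.31. On average the four forming and breaking bonds stand at 49% of their change in bond order. Along the path the bonds change in one stage. The blind forecast that the transition state would be central holds: the saddle point is central.

That brings us to the energies. Here the level is ωB97M-V/def2-TZVP//B3LYP-D3(BJ)/def2-SVP in the gas phase, energies are told in electronic energy and a barrier is measured from the complex of the two partners, save where something else is named.

For the step as drawn, we write down a reaction energy of -9.1 kcal/mol between the minima at the two ends of the path, in electronic energy at ωB97M-V/def2-TZVP//B3LYP-D3(BJ)/def2-SVP in the gas phase.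

Next we divide the cost of reaching the saddle point between the partners. The electronic distortion energy of partner B at B3LYP-D3(BJ)/def2-SVP in the gas phase, 17.0 kcal/mol, is smaller than that of partner A, 41.8 kcal/mol. The 41.8 kcal/mol of electronic energy to distort partner A, the 17.0 kcal/mol of electronic energy to distort partner B and the electronic interaction energy of -43.4 kcal/mol between them add up to the barrier of 15.4 kcal/mol in electronic energy above the separated molecules at B3LYP-D3(BJ)/def2-SVP in the gas phase.

Counted from the complex, the calculation arrives at a barrier of 29.8 kcal/mol above the complex of the two partners, in electronic energy at ωB97M-V/def2-TZVP//B3LYP-D3(BJ)/def2-SVP in the gas phase. The blind forecast of 33.0 kcal/mol for the barrier in electronic energy above the complex of the two partners at ωB97M-V/def2-TZVP//B3LYP-D3(BJ)/def2-SVP in the gas phase lies 3.2 kcal/mol over the calculated value.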